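`Fc1cccc([C@:6]23O[C@H:3]([CH:8]=[CH:7]2)[C:2](C(F)(F)F)=[C:1]3C(F)(F)F)c1>>Fc1cccc(-[c:6]2o[cH:3][c:2](C(F)(F)F)[c:1]2C(F)(F)F)c1.[CH:7]#[CH:8]`

`FC(F)(F)[C:2]1=[C:1](C(F)(F)F)[C@@:6]2(c3ccco3)O[C@@H:3]1[CH:8]=[CH:7]2>>FC(F)(F)[c:2]1[c:1](C(F)(F)F)[c:6](-c2ccco2)o[cH:3]1.[CH:7]#[CH:8]`

The two reactions shown share their class: either one, taken from left to right as drawn, is a retro-Diels-Alder loss of an alkyne from a 7-oxanorbornadiene to a furan.

The 3-fluorophenyl member and the 2-furyl member have the same bicyclic core on the left-hand side: the bridgehead atoms C6 and C3 are joined through the ring oxygen, through the two-carbon bridge of C7 and C8, and through the two-carbon bridge of C1 and C2. Each of C1 and C2 carries a trifluoromethyl group, and C3 bears a hydrogen. The right-hand side of each reaction holds two molecules: a furan ring made up of C6, C1, C2, C3 and the oxygen, and acetylene, made up of C7 and C8 with their hydrogens.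

The bond changes are the same in the two members. C6-C7 breaks and C3-C8 breaks, and no new bond links atoms that stood apart on the left-hand side. C8-C7 rises to a triple bond. With the furan drawn in alternating bonds, C6-C1 and C2-C3 rise to double bonds, and C1-C2 drops to a single bond.

The one group that is changed stands on C6: a 3-fluorophenyl ring in the 3-fluorophenyl member, a 2-furyl ring in the 2-furyl member. On the left-hand side it sits on a bridgehead, directly on an atom whose bonds change. On the right-hand side it sits on the same atom, now a furan carbon next to the ring oxygen.

The reaction energies compared come from the single level B3LYP-D3(BJ)/def2-SVP, for the gas phase; the structures of reactants and products were optimised once, at B3LYP-D3(BJ)/def2-SVP, and their harmonic frequencies come from that level too; both reaction energies are defined alike: the difference between the separate, relaxed molecules of the two sides, with the left-hand side subtracted; reaction energies are ranked with their signs, the more negative being the lower, and not ranked at 1.0 kcal/mol or less apart; the conditions behind a free energy are an ideal gas at 1 atm for each molecule, and 298.15 K; two product molecules have more free motion than the one reactant had, and only the free energy counts that gain of entropy.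

In electronic energy the reaction energy of the 3-fluorophenyl member is 12.1 kcal/mol and that of the 2-furyl member 11.1 kcal/mol; neither is named as the lower, since 1.0 kcal/mol is too close to call.

Taken in free energy, the reaction energy is -2.0 kcal/mol in the 3-fluorophenyl member's case and -3.2 kcal/mol in the 2-furyl member's; the two differ by 1.2 kcal/mol, with the 2-furyl member the lower.

On paper, the 2-furyl member's reaction forwards and the 3-fluorophenyl member's backwards add up to an exchange, whose energy is the 2-furyl member's reaction energy less the 3-fluorophenyl member's.

As the kind of energy changes, the 3-fluorophenyl member's reaction energy shifts by -14.1 kcal/mol, the 2-furyl member's by -14.3 kcal/mol; with its sign, the difference is -1.0 kcal/mol before and -1.2 kcal/mol after the change, 0.2 kcal/mol apart.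

The count for this class covers 202 pairs built from 157 reactions: 0.3 kcal/mol is the median size of a difference's change, 15.3 kcal/mol that of a reaction energy's shift; in eight pairs out of ten the change is 1.3 kcal/mol or less; of 108 pairs with a lower member in electronic energy, that member is still the lower in free energy in 94, the other one in none, and the call is too close in 14; this pair is one of the pairs counted for the class.

In the case of one more pair from this class, the difference in electronic energy is kept as the estimate in free energy, with 1.3 kcal/mol either way covering eight cases out of ten; in 94 of the 108 ranked pairs the lower member stays the same; one reaction energy alone shifts by 15.3 kcal/mol in the median, at least double the 0.3 kcal/mol of a difference; the accuracy of the harmonic treatment is not what these counts test.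

Held against that rule, this pair's difference changes by 0.2 kcal/mol, within the rule's 1.3 kcal/mol; in electronic energy no lower member can be named, while in free energy the 2-furyl member lies lower.

How often such an estimate holds was counted on some computed cases of the class; for further cases it may hold less often.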